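Amide and dithiocarbonate groups flank the reacting atoms in the reaction as drawn: `CNC(=O)[CH2:8][CH2:4][O:9][C:2](SC)=[S:5]>>CNC(=O)[CH:8]=[CH2:4].CS[C:2](=[O:9])[SH:5]`. The step drawn here, read from left to right, is a Chugaev elimination. The reactant `CNC(=O)[CH2:8][CH2:4][O:9][C:2](=[S:5])SC` is an open chain in which two carbons, C8 and C4, stand between these two functional groups. C8 carries the carbonyl carbon of an amide whose nitrogen bears one methyl group and one hydrogen; besides C4, it also carries two hydrogens, one of which is the named H8. C4 is a methylene carbon bonded to O9. O9 links C4 to C2, the carbon of the dithiocarbonate group. C2 carries three heteroatoms: O9 by a single bond, S5 by a double bond, and a further sulfur that bears a methyl group. S5 is a terminal sulfur and bears no hydrogen in the reactant. Two bonds break in this step: H8-C8 and C4-O9. One bond forms: H8-S5. C8-C4 rises to a double bond. O9-C2 rises to a double bond. C2-S5 drops to a single bond. The six atoms H8, C8, C4, O9, C2 and S5 form a ring at the saddle point. Two molecules result. In `[CH2:4]=[CH:8]C(=O)NC`, a new carbon-carbon double bond joins C8, which keeps the amide group, to C4, which now bears two hydrogens and no oxygen. In `CS[C:2](=[O:9])[SH:5]`, C2 bears a new carbonyl oxygen, and S5 now bears the former H8 as a thiol group.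

Barriers from the reactant at its lowest located minimum, in electronic energy, in the gas phase, on geometries optimised at B3LYP-D3(BJ)/def2-SVP. The barrier of this step: 38.2 kcal/mol at B3LYP-D3(BJ)/def2-SVP; 36.1 kcal/mol at B3LYP-D3(BJ)/def2-TZVP; the move, -2.1 kcal/mol. In its class, 73 steps computed alike, the same change comes to -1.6 kcal/mol in the median and to between -2.3 kcal/mol and -0.9 kcal/mol in eight of ten: this step lies inside that span. A next step of this class computed alike: its barrier at B3LYP-D3(BJ)/def2-SVP plus the class's median, give or take 0.7 kcal/mol, is what to expect at B3LYP-D3(BJ)/def2-TZVP: it held in eight of ten or more of these steps. For this step too the sum came within the allowance: 36.6 kcal/mol, 0.5 kcal/mol from its barrier at B3LYP-D3(BJ)/def2-TZVP; taken as it is, the barrier at B3LYP-D3(BJ)/def2-SVP misses that at B3LYP-D3(BJ)/def2-TZVP by 2.1 kcal/mol; this step is one of the 73 steps counted.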